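Which groups sit at the reacting atoms? The step as drawn is `C=[C:4](C)[CH:5](N)[CH:2](C)[NH:8]O>>C/[CH:2]=[CH:5]/N.C=[C:4](C)[NH:8]O`. One molecule enters. C4 is an alkene carbon: it bears a methylene end through its double bond, a methyl group, and C5. C5 bears an amino group and a hydrogen, and it is joined to C2. C2 bears a methyl group and a hydrogen, and it is joined to N8. N8 bears a hydroxyl group and a hydrogen.

The steps classed with this one are steps that start from one molecule, taken from two public data sets and computed anew; they share one pattern of bonds with it: a carbon-nitrogen bond forms, a carbon-carbon bond breaks, a carbon-nitrogen bond breaks and a carbon-carbon single bond becomes a double bond. Of a structure only the changing bonds, and which of them have an atom in common, decide on membership; 10 non-hydrogen atoms is the largest member's size.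

Which bonds are lost? C5-C4 breaks and C2-N8 breaks. The chain C4, C5, C2, N8 of the reactant is cut at two places, and one molecule gives two.

Which atoms meet at the saddle point? C4, C5, C2 and N8 are the reacting atoms, and there they form a ring of four atoms.

What is new in the products? N8-C4 forms, and `C=[C:4](C)[NH:8]O` is the result: C4 now bears N8 in place of C5, beside its methylene end and its methyl group. C5-C2 rises to a double bond, and `C/[CH:2]=[CH:5]/N` is the result: this double bond is drawn trans, with the amino group on C5 and the methyl group on C2.

Measured from the minimum at the reactant end of the path, the two barriers share one level, B3LYP-D3(BJ)/def2-SVP, which also gave geometries and harmonic frequencies; the gas counts as ideal, 1 atm, 298.15 K; in this class one molecule passes through the saddle point. A Gibbs free energy of activation adds to the electronic barrier the changes in zero-point energy, thermal enthalpy and, times minus the temperature, entropy.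

This step's barrier goes from 77.9 kcal/mol in electronic energy to 73.8 kcal/mol in free energy: by -4.1 kcal/mol. One molecule keeps its translation and nearly all its rotation: the entropy term alone comes to -0.3 kcal/mol.

Counted over 387 of the class's steps, the correction has a median of -1.9 kcal/mol; the middle four fifths reach from -3.4 kcal/mol to -0.8 kcal/mol; the step told here lies under that range. On a further step of the class take 1.9 kcal/mol off the electronic barrier and keep a margin of 1.5 kcal/mol: that held in at least four of five counted steps. The rule's answer for this step is 76.0 kcal/mol, the calculated barrier 73.8 kcal/mol; they part by 2.2 kcal/mol: outside the margin.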